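`C=C[C:6]#[N+:4][O-:7].COC[C:5]#[CH:9]`

Are C6-C9 and O7-C5 the bonds to make in `C=C[C:6]#[N+:4][O-:7].COC[C:5]#[CH:9]>>C=C[c:6]1[n:4][o:7][c:5](COC)[cH:9]1`, and which bond has to be broken?

As drawn, from left to right, this step is a 1,3-dipolar cycloaddition of a nitrile oxide to an alkyne.

Yes, two bonds form, C6-C9 and O7-C5, and no bond has to be broken outright. Take the molecules one at a time. The nitrile oxide `C=C[C:6]#[N+:4][O-:7]` is a chain of C6, N4 and O7: C6 is triply bonded to N4, N4 carries a formal positive charge, and O7, singly bonded to N4, carries a formal negative one. A vinyl group sits on C6. The alkyne `[CH:9]#[C:5]COC` has its triple bond between C5 and C9. C9 bears a hydrogen, and C5 bears a methoxymethyl group. The product `C=C[c:6]1[cH:9][c:5](COC)[o:7][n:4]1` is a single molecule, an isoxazole, with a five-membered ring of C6, N4, O7, C5 and C9, and neither N4 nor O7 bears a formal charge in it. C6-N4 and C9-C5 are triple bonds on the left and ring bonds on the right. Of the two alkyne carbons, the one bearing the methoxymethyl group takes O7, and the one bearing the hydrogen takes C6.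

All energies are electronic energies in the gas phase; the two levels differ in how the energy is computed, not in the structures: the geometries are those of B3LYP-D3(BJ)/def2-SVP; a reaction energy is the difference between the separate, relaxed molecules of the two sides. At B3LYP/def2-SVP this step's reaction energy is -77.1 kcal/mol; at B3LYP-D3(BJ)/def2-SVP it is -82.6 kcal/mol; the shift is -5.5 kcal/mol. Among the 231 steps counted for this class, the shift has its median at -7.0 kcal/mol; -8.5 kcal/mol to -5.4 kcal/mol holds eight of ten; this step is among those counted and lies inside that span. With a further step of this class in hand, the reaction energy at B3LYP-D3(BJ)/def2-SVP is estimated as the one at B3LYP/def2-SVP less 7.0 kcal/mol, with a margin of 1.6 kcal/mol, as far as that span reaches from the median; what the margin covers is the shift's spread among the counted steps, not the error of either level. Applied to this step, the rule turns -77.1 kcal/mol into -84.1 kcal/mol (less 7.0 kcal/mol), against -82.6 kcal/mol at B3LYP-D3(BJ)/def2-SVP, a gap of 1.5 kcal/mol, inside the margin.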